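Take the groups around the reacting atoms, as you can read them off this drawing: `C[SiH:6](C)[O:4]/[C:5](C(F)(F)F)=[CH:9]\[C:1](C1CC1)=[O:8]>>C[SiH:6](C)[O:8]/[C:1](C1CC1)=[CH:9]\[C:5](C(F)(F)F)=[O:4]`. As drawn, from left to right, this step is a 1,5-shift of a silyl group between the two oxygens of a silyl enol ether of a 1,3-dicarbonyl compound.

What sits on the silicon? Si6 carries two methyl groups and one hydrogen, and its fourth bond goes to O4. And what sits on the carbons beside the two oxygens? O4 is bonded to C5, and C5 also carries a trifluoromethyl group. A double bond joins C5 to C9, a carbon with one hydrogen. C9 is bonded to C1, which carries a cyclopropyl group, a three-membered carbon ring, and has a double bond to O8. Neither structure carries a formal charge.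

How are the two oxygens linked? Count along the chain: O4, C5, C9, C1, O8, five atoms in all, with Si6 bonded at the O4 end and O8 bearing no silicon.

Which bonds change? At the silicon, O8-Si6 forms and O4-Si6 breaks. Along the chain, each of the four bonds changes its order. C1-C9 rises to a double bond. C5-O4 rises to a double bond. O8-C1 drops to a single bond. C9-C5 drops to a single bond.

Does anything else change? The two methyl groups and the hydrogen on Si6 stay in place, as do the trifluoromethyl group on C5, the cyclopropyl group on C1 and the hydrogen on C9.

What is new in the product? Its carbonyl group stands at C5, which bears the trifluoromethyl group, and its silyl enol ether stands at C1, which bears the cyclopropyl group.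

B3LYP-D3(BJ)/def2-SVP for energies, geometries and harmonic frequencies alike, an ideal gas at 298.15 K and 1 atm; in this class one molecule passes through the saddle point, and barriers count from the reactant at its lowest located minimum. From electronic to Gibbs free energy a barrier adds three changes: zero-point energy, thermal enthalpy, and entropy times minus the temperature. This reaction's barrier: 8.7 kcal/mol in electronic energy, 9.7 kcal/mol in free energy; the correction is +1.0 kcal/mol. The entropy term alone comes to +1.7 kcal/mol: a single molecule keeps its translation and nearly all its rotation on the way to the saddle point. 106 reactions counted for the class: a median correction of +1.2 kcal/mol, four in five between +0.4 kcal/mol and +2.2 kcal/mol; here it lies inside that range. Among these reactions a correction of +1.2 kcal/mol brought the electronic barrier to the one in free energy, within a margin of 1.0 kcal/mol, in at least four cases in five. Here: 8.7 kcal/mol plus 1.2 kcal/mol makes 9.9 kcal/mol, against 9.7 kcal/mol computed: 0.2 kcal/mol apart, inside the margin.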